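The question is how far along its path the saddle point of this step lies, how that goes with the reaction energy, and where the step stands among its like.

The groups at the reacting atoms can be read off the reaction as drawn: `C/[C:4]([N:1]=[N+:8]=[N-:3])=[N:5]\c1ccc(-c2cccc(F)c2)cc1>>C[c:4]1[n:1][n:8][n:3][n:5]1-c1ccc(-c2cccc(F)c2)cc1`. The step drawn here, read from left to right, is an azide-tetrazole ring closure.

Start with the reactant, `C/[C:4]([N:1]=[N+:8]=[N-:3])=[N:5]\c1ccc(-c2cccc(F)c2)cc1`. C4 carries a methyl group, is joined by a single bond to N1, and is joined by a double bond to N5. N1 is the inner nitrogen of an azide group: it is bound to C4, and the chain runs on through N8 to the terminal nitrogen N3. As drawn, N8 bears a formal positive charge and N3 a formal negative charge. N5 carries a phenyl ring. That ring bears, para to N5, a second phenyl ring, and the second ring bears a fluorine atom meta to the link between the two rings.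

The product, `C[c:4]1[n:1][n:8][n:3][n:5]1-c1ccc(-c2cccc(F)c2)cc1`, is a tetrazole: a five-membered ring of one carbon and four nitrogens, running C4, N1, N8, N3, N5 and back to C4. The methyl group stays on C4 and the aryl group stays on N5, so these two groups stand on neighbouring ring atoms. Reactant and product hold the same atoms, and the whole change takes place within one molecule.

Now the bonds. The terminal nitrogen N3 reaches N5, and the new bond N5-N3 forms. It is the one bond that forms, and it closes the ring. Nothing breaks as drawn: the other links of the ring are already present in the reactant. N5-C4 and N1-N8 each drop to a single bond, and C4-N1 gains double-bond character. The methyl group on C4 and the aryl group on N5 are thus the substituents at the reacting atoms, and N1, N8 and N3 are bare nitrogens.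

At B3LYP-D3(BJ)/def2-SVP in the gas phase: electronic energies, counted from the minimum at the reactant end of the path; a bond's progress is the share made of its change in Wiberg bond order between the path's two ends. The step has a barrier of 14.2 kcal/mol and a reaction energy of -11.6 kcal/mol. At the saddle point N5-N3 measures 2.16 Å (bond order 0.33). 25%: so far the forming bond has come at the saddle point; over 382 steps of the class, computed alike, the median is 36%, and the middle eight tenths run from 23% to 39%: this step lies inside that span. Up to a reaction energy of +0.9 kcal/mol, their median, these steps make up the half with the lower reaction energies, with saddle points at a median of 25%; the other half at 38%: in this class the bonds have come less far at the saddle points of the steps with the lower reaction energies; this step is of the half with the lower reaction energies. Beside two other classes computed alike, from the most downhill on, each with its median reaction energy and the median of how far the bonds have come at its saddle points: 273 steps of the kind a 1,3-dipolar cycloaddition of a nitrile imine to an alkene: -56.0 kcal/mol, 23%; 209 steps of the kind a four-electron ring opening of a 2H-oxete: -27.6 kcal/mol, 48%; this step's own class, 382 steps: +0.9 kcal/mol, 36%. Within 13 points of the median of this step's class: there lie eight of ten or more of its steps, and so much a next step of the class has to allow for; less far the lower that next step's reaction energy. At the more reliable ωB97M-V/def2-TZVP the median reaction energy for this step's class would be about -5 kcal/mol in place of +0.9 kcal/mol, so over half of the steps counted for it are downhill, not uphill.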